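The forecaster saw the structures, the bonds that change, the level and the medium, and it saw no number of the calculation. The reaction as drawn is `[H]/[N:5]=[CH:7]/C.C=[CH:1][C:3](C)(O)[OH:6]>>C[C:3](O)=[O:6].C=[CH:1][CH:7](C)[NH2:5]`. Partner A is `C=[CH:1][C:3](C)(O)[OH:6]`, which bears C1, C3, O6 and H6, and partner B is `[H]/[N:5]=[CH:7]/C`, which bears N5 and C7. In partner A, C3 carries a methyl group, two hydroxyl groups and the vinyl group, which is attached through C1. O6 is one of the two hydroxyl oxygens, and H6 is its hydrogen. In partner B, N5 is joined by a double bond to C7, which carries a methyl group. Two bonds form, C1-C7 and H6-N5, and two break, C3-C1 and O6-H6. C3-O6 rises to a double bond, and C7-N5 drops to a single bond. The reacting atoms C1, C3, O6, H6, N5 and C7 make up a ring of six atoms at the transition state.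

The forecaster reasoned that the barrier would be set by a carbon-carbon sigma bond breaking in a neutral, closed-shell, cyclic arrangement. It reasoned that the alkene would delocalize the carbanionic character developing at C1 (a mistake, since a vinyl anion's lone pair lies orthogonal to the pi bond), and that the second hydroxyl on C3 would ease the loss of C1 by pushing electron density toward the forming carbonyl. The forecaster thought that C7 would be a reasonable electrophile and N5 a good proton acceptor; it concluded that the proton transfer would run ahead of the carbon-carbon events. The forecaster pictured C3-C1 as clearly stretched at the saddle point, and it expected H6 to be already close to N5. It expected an exothermic step to shift the transition state toward the reactants, but it judged the heavy-atom reorganization still substantial enough to call the transition state central.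

The energetics come next, and energies are given in electronic energy at ωB97M-V/def2-TZVP//B3LYP-D3(BJ)/def2-SVP in the gas phase, unless something else is named, and a barrier is counted from the separated molecules. Two numbers describe the climb. One is a 36.2 kcal/mol barrier in electronic energy above the separated molecules at B3LYP-D3(BJ)/def2-SVP in the gas phase. The other is a 48.3 kcal/mol barrier in electronic energy above the separated molecules at ωB97M-V/def2-TZVP//B3LYP-D3(BJ)/def2-SVP in the gas phase. The blind forecast of 32.0 kcal/mol for the barrier in electronic energy above the separated molecules at ωB97M-V/def2-TZVP//B3LYP-D3(BJ)/def2-SVP in the gas phase lies 16.3 kcal/mol under the calculated value.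

The cost of reshaping the partners can be read directly: the electronic distortion energy of partner B at B3LYP-D3(BJ)/def2-SVP in the gas phase, 13.7 kcal/mol, is smaller than that of partner A, 98.9 kcal/mol. Set against this stands an electronic interaction energy of -76.5 kcal/mol between the two distorted partners at the transition state at B3LYP-D3(BJ)/def2-SVP in the gas phase. For the frontier orbitals, the gap from the HOMO of partner A to the LUMO of partner B at B3LYP-D3(BJ)/def2-SVP, 7.2 eV, and the gap from the HOMO of partner B to the LUMO of partner A at B3LYP-D3(BJ)/def2-SVP, 7.1 eV, are about the same.

Now the geometry. The path has a single stage. The bond to the vinyl group runs from C3-C1 measuring 1.52 Å at the reactant end of the path to C3-C1 measuring 1.82 Å at the transition state. The forecast of 2.05 Å for C3-C1 is 0.23 Å longer than the calculated value. The proton's arrival on nitrogen is described by H6-N5 measuring 1.02 Å at the product end of the path and H6-N5 measuring 1.08 Å at the transition state. The forecast of 1.35 Å for H6-N5 is 0.27 Å longer than the calculated value. The departing hydrogen on oxygen starts with O6-H6 measuring 0.99 Å at the reactant end of the path and the optimised saddle point has O6-H6 measuring 1.48 Å at the transition state. The new carbon-carbon contact shows C1-C7 measuring 2.06 Å, on the way to C1-C7 measuring 1.52 Å at the product end of the path.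

The look of the transition state remains. By bond order is meant the Wiberg bond order in the IAO basis, by charge the IAO charge, at B3LYP-D3(BJ)/def2-SVP. On the hydrogen side, O6-H6 stands at 77% of its change in bond order at the transition state, and H6-N5 stands at 74% of its change in bond order. On the carbon side, C1-C7 stands at 43% of its change in bond order, and C3-C1 stands at 35% of its change in bond order. The four forming and breaking bonds have made 57% of their change in bond order on average. The blind forecast that the transition state would be central holds: the saddle point is central.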